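`O=[C:2]=[CH:7]Br.CC(C)(C)[CH:3]=[O:9]`

The aldehyde carbon C3 bears a tert-butyl group and one hydrogen, and it is doubly bonded to the carbonyl oxygen O9. In the other molecule, the ketene, C7 bears bromine and one hydrogen and is doubly bonded to the central carbon C2, which also carries a doubly bonded oxygen. Two new bonds form, C7-C3 and C2-O9. C7-C2 drops to a single bond, and C3-O9 drops to a single bond. The product, `CC(C)(C)[C@@H]1OC(=O)[C@H]1Br`, contains a four-membered ring with the bromine and the tert-butyl group on neighbouring carbons.

How high is the barrier of this step? Which kind of energy is meant when that question is asked, and from which zero is the height counted? Energies are given in electronic energy at ωB97M-V/def2-TZVP//B3LYP-D3(BJ)/def2-SVP in the gas phase, unless something else is named, and a barrier is counted from the separated molecules. For this step the calculation gives a barrier in electronic energy above the separated molecules at ωB97M-V/def2-TZVP//B3LYP-D3(BJ)/def2-SVP in the gas phase that comes to 17.3 kcal/mol. Zero-point energy comes next, and with it the step shows a barrier in electronic energy with zero-point energy above the separated molecules at ωB97M-V/def2-TZVP//B3LYP-D3(BJ)/def2-SVP in the gas phase that comes to 19.0 kcal/mol. Passing to enthalpy, the saddle point has a barrier in enthalpy above the separated molecules at ωB97M-V/def2-TZVP//B3LYP-D3(BJ)/def2-SVP in the gas phase that comes to 18.3 kcal/mol.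

The free energy of activation is the difference in Gibbs free energy between the saddle point and the starting point, the quantity that enters the rate constant of transition state theory. Here the step comes to a barrier in free energy (harmonic, 1 atm) above the separated molecules at ωB97M-V/def2-TZVP//B3LYP-D3(BJ)/def2-SVP in the gas phase that comes to 31.4 kcal/mol. The treatment of the low modes is the next choice, and it brings a barrier in free energy (low modes after Grimme, 1 atm) above the separated molecules at ωB97M-V/def2-TZVP//B3LYP-D3(BJ)/def2-SVP in the gas phase that comes to 32.3 kcal/mol. The standard state is the remaining choice; for it the calculation holds a barrier in free energy (harmonic, 1 M) above the separated molecules at ωB97M-V/def2-TZVP//B3LYP-D3(BJ)/def2-SVP in the gas phase that comes to 29.6 kcal/mol, beside a barrier in free energy (low modes after Grimme, 1 M) above the separated molecules at ωB97M-V/def2-TZVP//B3LYP-D3(BJ)/def2-SVP in the gas phase that comes to 30.4 kcal/mol.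

All of these values start from the separated molecules. A second zero stands beside that one, and from it the step shows a barrier in electronic energy above the complex of the two partners at ωB97M-V/def2-TZVP//B3LYP-D3(BJ)/def2-SVP in the gas phase that comes to 22.0 kcal/mol. The same zero carries a barrier in free energy (low modes after Grimme, 1 atm) above the complex of the two partners at ωB97M-V/def2-TZVP//B3LYP-D3(BJ)/def2-SVP in the gas phase that comes to 25.7 kcal/mol. How far apart do the two zeros lie? Counted from the complex of the two partners the barrier in electronic energy at B3LYP-D3(BJ)/def2-SVP in the gas phase is 6.0 kcal/mol higher than counted from the separated molecules. Keep basis-set superposition in mind: with a double-zeta basis, partners that sit close use each other's basis functions, so the complex and the saddle point both come out a few kcal/mol too low relative to the separated molecules.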